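The bonds to be made and broken in `CC[N:7](/[CH:3]=[N:1]/c1cccc(Cl)c1)[C:8](C)=O>>CC/[N:7]=[CH:3]/[N:1](c1cccc(Cl)c1)[C:8](C)=O` are C8-N1, which forms, and C8-N7, which breaks. Read the two sides slowly. On the left C8, which carries the methyl group and the carbonyl oxygen, stands on N7; N7 also carries the ethyl group and is joined to C3, and C3 is joined by a double bond to N1, which bears the chlorophenyl group. On the right C8 stands on N1. N7-C3 rises to a double bond and C3-N1 drops to a single bond, as drawn. The ethyl group stays on N7 and the chlorophenyl group stays on N1. As drawn, from left to right, this step is a 1,3-shift of an acyl group between the two nitrogens of an amidine.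

A sceptic wants three things settled about this step. How high is the barrier? How far does that number differ from level to level? And how does the product stand against the reactant? The saddle point and the minima on both sides were optimised at B3LYP-D3(BJ)/def2-SVP; every other level named below is a single point on those geometries. Each number has to be read with its level beside it. The level is B3LYP-D3(BJ)/def2-SVP in the gas phase, the energies are given in electronic energy and a barrier is counted from the reactant at its lowest located minimum, unless something else is named.

Does a change of basis set, with the dispersion term left off, touch the barrier? In electronic energy in the gas phase, the change from B3LYP-D3(BJ)/def2-SVP to B3LYP/6-31G(d)//B3LYP-D3(BJ)/def2-SVP moves the barrier, counted from the reactant at its lowest located minimum, by 0.6 kcal/mol: the two values count as about the same. And with the term kept in place? In electronic energy in the gas phase, the change from B3LYP-D3(BJ)/def2-SVP to B3LYP-D3(BJ)/6-31G(d)//B3LYP-D3(BJ)/def2-SVP moves the barrier, counted from the reactant at its lowest located minimum, by 0.6 kcal/mol: the two values count as about the same. What of a different functional on a different basis set? In electronic energy in the gas phase, the change from B3LYP-D3(BJ)/def2-SVP to PBE0-D3(BJ)/def2-TZVP//B3LYP-D3(BJ)/def2-SVP moves the barrier, counted from the reactant at its lowest located minimum, by 0.9 kcal/mol: the two values count as about the same. Two levels remain, and each gets the same test. First, in electronic energy in the gas phase, the change from B3LYP-D3(BJ)/def2-SVP to ωB97M-V/def2-TZVP//B3LYP-D3(BJ)/def2-SVP raises the barrier, counted from the reactant at its lowest located minimum, by 1.7 kcal/mol. Then, in electronic energy in the gas phase, the change from B3LYP-D3(BJ)/def2-SVP to ωB97X-D/6-311+G(d,p)//B3LYP-D3(BJ)/def2-SVP moves the barrier, counted from the reactant at its lowest located minimum, by 0.9 kcal/mol: the two values count as about the same.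

A shift leaves open where the barrier itself stands, so the heights have to be asked for in their own right. What are they, level by level? On the geometries optimised at B3LYP-D3(BJ)/def2-SVP, the saddle point's and those of the minima on both sides, the barrier in electronic energy above the reactant at its lowest located minimum in the gas phase comes to 39.2 kcal/mol at B3LYP-D3(BJ)/def2-SVP, 39.8 kcal/mol at B3LYP/6-31G(d), 39.8 kcal/mol at B3LYP-D3(BJ)/6-31G(d), 38.3 kcal/mol at PBE0-D3(BJ)/def2-TZVP, 40.9 kcal/mol at ωB97M-V/def2-TZVP and 40.1 kcal/mol at ωB97X-D/6-311+G(d,p).

That leaves the far end of the path, and the same care applies there. How does the product stand against the reactant? The calculation gives a reaction energy of 6.3 kcal/mol in electronic energy between the reactant and the product, each at its lowest located minimum at B3LYP-D3(BJ)/def2-SVP in the gas phase. The two levels taken up at the start give a reaction energy of 6.7 kcal/mol in electronic energy between the reactant and the product, each at its lowest located minimum at B3LYP/6-31G(d)//B3LYP-D3(BJ)/def2-SVP in the gas phase and a reaction energy of 6.1 kcal/mol in electronic energy between the reactant and the product, each at its lowest located minimum at B3LYP-D3(BJ)/6-31G(d)//B3LYP-D3(BJ)/def2-SVP in the gas phase. Then comes a reaction energy of 6.6 kcal/mol in electronic energy between the reactant and the product, each at its lowest located minimum at PBE0-D3(BJ)/def2-TZVP//B3LYP-D3(BJ)/def2-SVP in the gas phase. The remaining two levels give a reaction energy of 5.1 kcal/mol in electronic energy between the reactant and the product, each at its lowest located minimum at ωB97M-V/def2-TZVP//B3LYP-D3(BJ)/def2-SVP in the gas phase and a reaction energy of 5.2 kcal/mol in electronic energy between the reactant and the product, each at its lowest located minimum at ωB97X-D/6-311+G(d,p)//B3LYP-D3(BJ)/def2-SVP in the gas phase.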